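Look at the groups on the reacting atoms of this step: `[CH:8]#[N+:4][NH-:3].CC(=O)N[CH:6]=[CH2:7]>>CC(=O)N[C@H:6]1[CH:8]=[N:4][NH:3][CH2:7]1`. The step drawn here, read from left to right, is a 1,3-dipolar cycloaddition of a nitrile imine to an alkene. What sits where? In the nitrile imine `[CH:8]#[N+:4][NH-:3]`, C8 and N3 each carry one hydrogen, N4 bears a formal plus charge and N3 a formal minus charge. In the alkene `[CH2:7]=[CH:6]NC(C)=O`, the acetylamino group stands on C6, and C7 is a bare methylene end. And on the other side? You get one molecule, `CC(=O)N[C@H:6]1[CH:8]=[N:4][NH:3][CH2:7]1`, with a ring of five atoms: C6, C8, N4, N3 and C7. The acetylamino group marks C6 as a stereocentre in this drawing. Which bonds are new? C8-C6 forms, and N3-C7 forms. Which are gone? C6-C7 drops to a single bond, and C8-N4, triple in the nitrile imine, is double in the ring. The formal charges on N4 and N3 are gone as well.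

Energies, geometries and harmonic frequencies alike come from B3LYP-D3(BJ)/def2-SVP, gas phase; throughout this class two molecules become one; the two reaction energies told here are taken between the separate, relaxed molecules of the two sides, as the product side's energy less the reactant side's. The correction of this step is +6.2 kcal/mol: its reaction energy is -58.3 kcal/mol in electronic energy and -52.1 kcal/mol with zero-point energy. Every vibration keeps some energy even at absolute zero, its zero-point energy; one molecule made from two has more vibrations than the two had together. Leaving the class aside and counting all 22,029 computed steps in which two molecules become one, none larger than 28 non-hydrogen atoms, the correction has a median of +4.5 kcal/mol, and four in five lie between +3.4 kcal/mol and +5.6 kcal/mol; for a similar step of a class not counted here: add 4.5 kcal/mol to its electronic reaction energy; margin 1.1 kcal/mol. That count is mostly of cycloadditions, though, and a whole class of any kind can lie outside its margin. Narrowed to this class (324 counted steps) the median correction is +5.7 kcal/mol and four in five fall between +4.5 kcal/mol and +6.3 kcal/mol; this step lies inside that range. The reaction energy with zero-point energy of a further step of this class is estimated by its electronic reaction energy plus 5.7 kcal/mol, the margin being 1.2 kcal/mol (how far that range reaches from its median); what the margin covers is the correction's spread, not the error of a reaction energy. On this step, by the count of molecules alone, -58.3 kcal/mol plus 4.5 kcal/mol gives -53.8 kcal/mol, 1.7 kcal/mol from the computed -52.1 kcal/mol: outside the count's margin of 1.1 kcal/mol. With the class known, -58.3 kcal/mol plus 5.7 kcal/mol comes to -52.6 kcal/mol, which leaves 0.5 kcal/mol to the computed -52.1 kcal/mol, inside the class's margin of 1.2 kcal/mol; the nearer estimate is the class's.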